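Problem. For the rearrangement `O[C:3]#[C:2][CH2:9][O:7]O>>O[C:3](=[C:2]=[CH2:9])[O:7]O`, how high is the barrier, and where does the transition state stand between the two sides? As the convention for the answer, energies are given in electronic energy at B3LYP-D3/TZVP in the gas phase, unless something else is named, and a barrier is counted from the reactant as the data set optimised it on its own. The energies are the RGD1 data set's own, at B3LYP-D3/TZVP; the set assigned the saddle point to this reaction with a trained classifier and reports no path followed from it at a DFT level; bond orders and charges are ours, at B3LYP-D3(BJ)/def2-SVP on the data set's geometries.

Solution. Read the structures as drawn. The reactant `O[C:3]#[C:2][CH2:9][O:7]O` holds a chain of three carbon atoms, C3, C2 and C9. C3 bears a hydroxyl group and is joined to C2 by a triple bond. C9 is a methylene carbon that holds the hydroperoxy group through O7. In the product `[CH2:9]=[C:2]=[C:3](O)[O:7]O` the same O7 is bonded to C3. The hydroxyl group still stands on C3, and C9 has become the methylene terminus of an allene. So C9-O7 breaks and O7-C3 forms. C3-C2 drops to a double bond, and C9-C2 rises to a double bond. The reacting atoms O7, C3, C2 and C9 close a ring of four atoms at the saddle point, and there is one molecule on each side.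

What height would one guess from the structures alone? The forecaster reasoned that an oxygen bridging both ends of a three-carbon unit in a four-centre arrangement is awkward, so the barrier should be large. It reasoned further that the hydroxyl group and the second oxygen of the hydroperoxy group would lend the arrangement some polar character, which should bring the barrier down somewhat. The forecaster judged that the product would offer no special stabilisation to pull the barrier down. For the geometry, the forecaster pictured both carbon-oxygen distances as long, and it expected the one to C9 to be slightly the longer.

For the height, the calculation gives a 48.3 kcal/mol barrier in electronic energy at B3LYP-D3/TZVP in the gas phase (above the reactant as the data set optimised it on its own). On this point the blind forecast of 45.0 kcal/mol for the barrier in electronic energy at B3LYP-D3/TZVP in the gas phase (above the reactant as the data set optimised it on its own) came out 3.3 kcal/mol too low. Between the two sides the calculation gives a reaction energy of -8.8 kcal/mol in electronic energy at B3LYP-D3/TZVP in the gas phase (between the molecules of the two sides, each as the data set optimised it on its own). For the back reaction it gives a 57.1 kcal/mol reverse barrier in electronic energy at B3LYP-D3/TZVP in the gas phase (above the product as the data set optimised it on its own).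

Next, the geometry of the four-membered ring. The calculated saddle point shows lengths of 2.05 Å for O7-C3 and 2.09 Å for C9-O7 at the transition state. For the forming bond, the forecast of 1.98 Å for O7-C3 came out 0.07 Å too short, which counts as a hit. For the breaking bond, the forecast of 2.05 Å for C9-O7 came out 0.04 Å too short, which counts as a hit.

How far has each bond changed? A word on the measures used: the bond orders are of Wiberg's kind, in the IAO basis and the charges are IAO charges, at B3LYP-D3(BJ)/def2-SVP on the data set's geometries. For the two bonds to oxygen the calculation gives a bond order of 0.34 for O7-C3 at the transition state and a bond order of 0.42 for C9-O7. As shares of the change, O7-C3 stands at 32% of its change in bond order, and C9-O7 stands at 58% of its change in bond order. The carbon chain shows a bond order of 2.19 for C3-C2 and a bond order of 1.48 for C9-C2. On the polar character, the charges come out as -0.34 e on O7, 0.27 e on C3 and -0.12 e on C9.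

That leaves the position of the saddle point between the two sides. From the bond orders, on average the two forming and breaking bonds stand at 45% of their change in bond order, and this is a central transition state.

Answer: a barrier of 48.3 kcal/mol in electronic energy at B3LYP-D3/TZVP in the gas phase (above the reactant as the data set optimised it on its own); a central transition state.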